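In `C[C:6](C)=[N+:1](c1ccco1)[BH3-:3]>>C[CH:6](C)[N:1](c1ccco1)[BH2:3]`, one bond has to be made, H3-C6, and one has to be broken, B3-H3. As drawn, from left to right, this step is a hydride shift from boron to carbon in the Lewis adduct of a borane and an imine. The step starts from the Lewis adduct of the borane and the imine, and the B-N bond stays; the saddle point and the path are computed here for that adduct alone, in the gas phase. In the reactant, B3 carries three hydrogens, H3 among them, and a formal negative charge, and its fourth bond runs to N1. N1 carries a formal positive charge, and the molecule as a whole is neutral, with its two formal charges on neighbouring atoms. Besides B3, N1 bears a five-membered furan ring, attached through the ring carbon next to the ring oxygen, and it is double-bonded to C6. C6 bears two methyl groups and no hydrogen. B3 and C6 are both bonded to N1, and no bond joins them directly. In the product, H3-C6 is the new bond and C6-N1 drops to a single bond. C6 now has four single bonds, to the former H3, to N1 and to the two methyl carbons. N1 and B3 carry no formal charge, and B3 is left with two hydrogens. Both barriers start from the reactant at its lowest located minimum; B3LYP-D3(BJ)/def2-SVP, gas phase, is the level of geometries, harmonic frequencies and energies alike; in this class one molecule passes through the saddle point. The zero-point energy is the vibrational energy left at absolute zero; the saddle point's share less the starting point's is added to the electronic barrier. With zero-point energy the barrier of this step reads 22.0 kcal/mol, in electronic energy 23.2 kcal/mol: they differ by the correction, -1.2 kcal/mol. The class is counted over 108 steps: their median correction is -1.4 kcal/mol, and four in five of them fall between -1.7 kcal/mol and -0.9 kcal/mol; the step told here lies inside that range. The class's lesson for a further step: electronic barrier less 1.4 kcal/mol for the barrier with zero-point energy; a margin of 0.5 kcal/mol covered at least four in five counted steps. What the median correction gives here, 21.8 kcal/mol, misses the computed 22.0 kcal/mol by 0.2 kcal/mol: inside the margin.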